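Before any energy, what do the drawings settle? In `CO[c:5]1o[cH:1][cH:3][cH:4]1` a five-membered ring holds one oxygen, and a methoxy group stands on C5, right beside that ring oxygen. C1, on the other side of the ring oxygen, carries a hydrogen, and C3 and C4 link C1 to C5 around the rest of the ring. In `C[N:9]=[O:6]` a methyl group stands on N9, and O6 ends the chain.

What has to happen? C1 and C5 each take up one end of the N9-O6 unit, two new bonds form, and the reacting atoms make a ring of six atoms at the transition state. The fork comes from which end goes where. The meta paths, as in `CO[c:5]1o[cH:1][cH:3][cH:4]1.C[N:9]=[O:6]>>CO[C@@:5]12O[C@@H:1]([CH:3]=[CH:4]1)[N:9](C)[O:6]2`, join C1 to N9 and C5 to O6. The ortho paths, as in `CO[c:5]1o[cH:1][cH:3][cH:4]1.C[N:9]=[O:6]>>CO[C@:5]12O[C@H:1]([CH:3]=[CH:4]1)[O:6][N:9]2C`, join C5 to N9 and C1 to O6. Each connectivity then goes by two names, exo and endo, with the same bonds changing: four paths in all.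

Which of the four should have the smallest barrier? The forecaster reasoned that the methoxy group on C5 would place the largest filled-orbital coefficient on C1. It reasoned that the nitroso group would be most electrophilic at nitrogen. The forecaster judged that this match would put both meta paths below both ortho paths. The forecaster argued that the methyl on N9 would alone tell exo from endo, and that exo would lie below endo within each pair. It expected that the methyl would come near the methoxy group on the endo ortho path, and that this path would be the highest.

The level is ωB97M-V/def2-TZVP//B3LYP-D3(BJ)/def2-SVP in the gas phase and the energies are given in electronic energy, unless something else is named; a barrier is counted from the separated molecules. The four barriers: the blind forecast that the barriers would rise in the order the exo meta path, the endo meta path, the exo ortho path and the endo ortho path does not hold: in rising order of the barrier in electronic energy above the separated molecules at ωB97M-V/def2-TZVP//B3LYP-D3(BJ)/def2-SVP in the gas phase: the endo meta path, 11.4 kcal/mol; the endo ortho path, 13.0 kcal/mol; the exo meta path, 15.3 kcal/mol; the exo ortho path, 20.2 kcal/mol.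

What do the bonds do at these saddle points? Charges are IAO charges and bond orders are Wiberg bond orders in the IAO basis, at B3LYP-D3(BJ)/def2-SVP. One ring closure at a time, then. C1-N9 stands at 59% of its change in bond order at the transition state of the exo meta path, and C5-O6 stands at 30% of its change in bond order. Moving nitrogen to the methoxy-bearing carbon gives a new pair of bonds: C5-N9 stands at 69% of its change in bond order at the transition state of the exo ortho path, and C1-O6 stands at 42% of its change in bond order. A turn to endo keeps that connectivity: C5-N9 stands at 75% of its change in bond order at the transition state of the endo ortho path, and C1-O6 stands at 37% of its change in bond order. Back at the meta connectivity, C1-N9 stands at 67% of its change in bond order at the transition state of the endo meta path, and C5-O6 stands at 23% of its change in bond order. Does any saddle point sit close to one end of its path? The transition state is central in all four paths.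

The two endo paths share a shape label and differ in connectivity. How far apart are they? The barrier in electronic energy above the separated molecules at ωB97M-V/def2-TZVP//B3LYP-D3(BJ)/def2-SVP in the gas phase of the endo ortho path lies 1.6 kcal/mol above that of the endo meta path. For that pair, the endo meta path is favoured over the endo ortho path, of the paths computed. And one connectivity under its two shape labels? The barrier in electronic energy above the separated molecules at ωB97M-V/def2-TZVP//B3LYP-D3(BJ)/def2-SVP in the gas phase of the endo meta path lies 3.9 kcal/mol below that of the exo meta path.

What of the two sides of each reaction, once relaxed? In rising order of the reaction energy in electronic energy between the separate, relaxed molecules of the two sides at ωB97M-V/def2-TZVP//B3LYP-D3(BJ)/def2-SVP in the gas phase: the endo meta path, -13.9 kcal/mol, and the exo meta path, -13.8 kcal/mol, about the same; the endo ortho path, -11.2 kcal/mol; the exo ortho path, -10.1 kcal/mol.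

Back at the saddle points, what does the oxygen end of the nitroso unit carry? In rising order of the charge on O6 at the transition state: the endo meta path, -0.45 e, and the exo meta path, -0.44 e, about the same; the endo ortho path, -0.39 e, and the exo ortho path, -0.38 e, about the same. And the nitrogen end, with its methyl group? In rising order of the charge on N9 at the transition state: the exo meta path, -0.04 e, and the exo ortho path, -0.04 e, about the same; the endo ortho path, -0.01 e, and the endo meta path, 0.00 e, about the same. Does the charge on N9 go along with the barrier here? Among the four paths, in every pair that differs in both, the lower barrier in electronic energy above the separated molecules at ωB97M-V/def2-TZVP//B3LYP-D3(BJ)/def2-SVP in the gas phase goes with the less negative charge on N9 at the transition state; in two further pairs the barrier differs though that charge does not.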